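Which groups sit on or next to the reacting atoms of `CC(=O)c1ccc([C:3]2=[CH:9][CH2:7][CH2:8]2)cc1>>CC(=O)c1ccc([C:3]([CH:9]=[CH2:7])=[CH2:8])cc1`? An aryl ring is bonded directly to C3, and that aryl ring carries an acetyl group in the para position. The carbon atoms C9, C7 and C8 bear hydrogen alone. As drawn, from left to right, this step is an electrocyclic ring opening of a cyclobutene.

What does the reactant look like around those atoms? Its small ring holds four carbon atoms, C3, C9, C7 and C8, joined in that order, with C3-C8 closing the ring. C3 and C9 share the ring double bond, the other three ring bonds are single, and C3 is the one ring carbon with a substituent other than hydrogen. C9 bears one hydrogen, and C7 and C8 are methylene groups with two hydrogens each.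

Which bonds change? The single bond C7-C8 breaks, and the ring opens there. C7-C9 rises to a double bond. C3-C8 rises to a double bond. C9-C3 drops to a single bond. The aryl ring, the acetyl group and every hydrogen keep the connections they have in the reactant.

What is new in the product? The four ring carbons now form an open chain with two double bonds, running from C8 through C3 and C9 to C7. C8 and C7 are its two methylene ends. C3 is an inner carbon of that chain and bears the aryl ring, and C9, the other inner carbon, bears its one hydrogen.

The geometries come from B3LYP-D3(BJ)/def2-SVP; the barriers, electronic energies in the gas phase, count from the reactant at its lowest located minimum. +0.1 kcal/mol: by so much this step's barrier moves from M06-2X/def2-TZVP, 37.1 kcal/mol, to ωB97M-V/def2-TZVP, 37.2 kcal/mol. Eight of ten of the 208 steps of its class computed alike show a move between 0.0 kcal/mol and +0.9 kcal/mol, with a median of +0.3 kcal/mol: this step lies inside that span. A small median move, +0.3 kcal/mol: on a next step of this class computed alike allow for 0.6 kcal/mol around the barrier at M06-2X/def2-TZVP with the median added: so near the sum came to the barrier at ωB97M-V/def2-TZVP in eight of ten or more of these steps. For this step the sum is 37.4 kcal/mol and the barrier at ωB97M-V/def2-TZVP 37.2 kcal/mol: 0.2 kcal/mol apart, within the allowance.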